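At the reactant end of the path, before any bond has started to change, two molecules are present: a carbene and a terminal alkyne. The labelled reaction reads `[Cl:8][C:3][Cl:1].FC(F)(F)C[C:4]#[CH:9]>>FC(F)(F)C[C:4]1=[CH:9][C@:3]1([Cl:8])[Cl:1]`. The step drawn here, read from left to right, is an addition of a singlet carbene to an alkyne (a cyclopropene forms).

What is the carbene here? It is `[Cl:8][C:3][Cl:1]`, dichlorocarbene. Its central atom is C3, and C3 carries two chlorine atoms, Cl8 and Cl1, each by a single bond. C3 has no other substituent, and the structure as drawn shows no formal charge.

What is the alkyne? It is `FC(F)(F)C[C:4]#[CH:9]`. The triple bond joins C4 and C9. C9 is the terminal carbon and carries one hydrogen. C4 is the internal carbon and carries a methylene group, and that methylene group carries a trifluoromethyl group. The three fluorine atoms therefore stand on the carbon beyond the methylene group, and none of them is attached to C4 or C9.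

Which bonds form? There are two new bonds, C3-C9 and C3-C4, and both start from the carbene carbon. C3-C9 ends on the alkyne carbon with the hydrogen. C3-C4 ends on the alkyne carbon with the methylene group.

What becomes of the bond between the two alkyne carbons? C9-C4 is a triple bond in the alkyne and drops to a double bond in the product. It stays in place as a link between those two atoms, and no bond breaks in the structures as drawn. Cl8 and Cl1 both remain on C3.

What does the product look like? It is `FC(F)(F)C[C:4]1=[CH:9][C@:3]1([Cl:8])[Cl:1]`, a cyclopropene with a three-membered ring of C3, C4 and C9. C3 is the ring carbon with the two chlorine atoms. C4 and C9 are the two ring carbons joined by the double bond. C4 keeps the methylene group with its trifluoromethyl group, and C9 keeps its hydrogen.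

How far have C3-C9 and C3-C4 come at the saddle point, and where does this step stand among the steps of its class?

At B3LYP-D3(BJ)/def2-SVP in the gas phase: electronic energies, counted from the complex of the two partners; a bond's progress is the share made of its change in Wiberg bond order between the path's two ends. 4.2 kcal/mol up to the saddle point, -66.9 kcal/mol from end to end of the path. The saddle point has C3-C9 at 2.61 Å (bond order 0.28) and C3-C4 at 2.11 Å (bond order 0.31). The 45 steps of its class, computed alike, have a median of 26% for how far the two forming bonds have come at the saddle point, and eight of ten lie between 18% and 31%; here it is 27% on the mean: this step lies inside that span. These steps split at their median reaction energy, -66.8 kcal/mol: the more downhill half has its saddle points at a median of 26%, the other half at 24%: in this class the two halves do not part clearly; this step is of the more downhill half. Its class beside two others computed alike, in the order of their median reaction energies; each gives that median and the median of how far the bonds have come at the saddle points: this step's own class, 45 steps: -66.8 kcal/mol, 26%; 97 steps of the kind a transfer of two hydrogens from an amine borane to a carbonyl group: -15.3 kcal/mol, 38%; 49 steps of the kind a loss of carbon monoxide from a pyrrole-2,3-dione to an imidoylketene: +39.7 kcal/mol, 75%. At the more reliable ωB97M-V/def2-TZVP the median reaction energy for the loss of carbon monoxide from a pyrrole-2,3-dione to an imidoylketene would be about +31 kcal/mol in place of +39.7 kcal/mol.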